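Five atoms make up the ring in which the bonds change at the saddle point of `CC[N+:5](=[CH2:9])[O-:1].FC(F)C[C:2]#[CH:4]>>CC[N:5]1[CH2:9][C:2](CC(F)F)=[CH:4][O:1]1`: C9, N5, O1, C4 and C2. What can the structures alone tell? The nitrone `[CH2:9]=[N+:5]([O-:1])CC` carries a formal positive charge on N5 and a formal negative charge on O1. N5 also bears an ethyl group, and C9 is its methylene end. The alkyne `[CH:4]#[C:2]CC(F)F` ends in C4, which holds a hydrogen, while C2 bears the difluoroethyl group. In the product `CC[N:5]1[CH2:9][C:2](CC(F)F)=[CH:4][O:1]1`, C9 is bonded to C2 and O1 to C4. Two bonds form: C9-C2 and O1-C4. C9-N5 drops to a single bond, and C2-C4, drawn triple on the left, is drawn double on the right. The step drawn here, read from left to right, is a 1,3-dipolar cycloaddition of a nitrone to an alkyne.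

A sceptic asks next where the structures of the path come from. The saddle point and the minima on both sides were optimised at B3LYP-D3(BJ)/def2-SVP, and every other level named below is a single point on those geometries. Three things stay open. How high is the barrier at each level? What is the reaction energy at each? How far does each barrier stand from the value at the geometry's own level?

The level is B3LYP-D3(BJ)/def2-SVP in the gas phase, the energies are given in electronic energy and a barrier is counted from the separated molecules, unless something else is named. The calculation arrives at a barrier of 6.9 kcal/mol in electronic energy above the separated molecules at B3LYP-D3(BJ)/def2-SVP in the gas phase. What remains once the dispersion term is left out? That level has a barrier of 13.6 kcal/mol in electronic energy above the separated molecules at B3LYP/def2-SVP//B3LYP-D3(BJ)/def2-SVP in the gas phase. What if the dispersion term stays and the basis set changes? Here stands a barrier of 6.4 kcal/mol in electronic energy above the separated molecules at B3LYP-D3(BJ)/6-31G(d)//B3LYP-D3(BJ)/def2-SVP in the gas phase. A change of both functional and basis set brings a barrier of 10.6 kcal/mol in electronic energy above the separated molecules at PBE0-D3(BJ)/def2-TZVP//B3LYP-D3(BJ)/def2-SVP in the gas phase. One further change of functional, on that basis set, brings a barrier of 12.6 kcal/mol in electronic energy above the separated molecules at ωB97M-V/def2-TZVP//B3LYP-D3(BJ)/def2-SVP in the gas phase.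

Now the reaction energies, in the same sequence. The geometry's own level has a reaction energy that comes to -51.2 kcal/mol in electronic energy between the separate, relaxed molecules of the two sides at B3LYP-D3(BJ)/def2-SVP in the gas phase. Leaving out the dispersion term brings a reaction energy that comes to -45.5 kcal/mol in electronic energy between the separate, relaxed molecules of the two sides at B3LYP/def2-SVP//B3LYP-D3(BJ)/def2-SVP in the gas phase. The change of basis set brings a reaction energy that comes to -53.3 kcal/mol in electronic energy between the separate, relaxed molecules of the two sides at B3LYP-D3(BJ)/6-31G(d)//B3LYP-D3(BJ)/def2-SVP in the gas phase. The next level has a reaction energy that comes to -52.3 kcal/mol in electronic energy between the separate, relaxed molecules of the two sides at PBE0-D3(BJ)/def2-TZVP//B3LYP-D3(BJ)/def2-SVP in the gas phase. The remaining one has a reaction energy that comes to -50.7 kcal/mol in electronic energy between the separate, relaxed molecules of the two sides at ωB97M-V/def2-TZVP//B3LYP-D3(BJ)/def2-SVP in the gas phase.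

That leaves the distances between the barriers. What does the dispersion term do at the geometry's own level?

At B3LYP-D3(BJ)/def2-SVP, in electronic energy, the D3(BJ) dispersion term lowers the barrier, counted from the separated molecules, by 6.7 kcal/mol. And the other basis set? With B3LYP-D3(BJ)/def2-SVP as the reference, B3LYP-D3(BJ)/6-31G(d)//B3LYP-D3(BJ)/def2-SVP moves the barrier, counted from the separated molecules, by no more than 0.5 kcal/mol, in electronic energy in the gas phase: the two values count as about the same. What about the next level? With B3LYP-D3(BJ)/def2-SVP as the reference, PBE0-D3(BJ)/def2-TZVP//B3LYP-D3(BJ)/def2-SVP gives a barrier, counted from the separated molecules, that is 3.7 kcal/mol higher, in electronic energy in the gas phase. And the remaining one? With B3LYP-D3(BJ)/def2-SVP as the reference, ωB97M-V/def2-TZVP//B3LYP-D3(BJ)/def2-SVP gives a barrier, counted from the separated molecules, that is 5.7 kcal/mol higher, in electronic energy in the gas phase.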